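Start with the groups on the reacting atoms, and read them off the drawing: `CC(=O)c1ccc([C:5]([C:3](C)=[CH2:1])=[N+:8]=[N-:4])cc1>>CC(=O)c1ccc([C:5]2=[C:3](C)[CH2:1][N:4]=[N:8]2)cc1`. What does C5 carry? It is the diazo carbon, bonded to N8 and to C3, and its third substituent is a benzene ring with an acetyl group para to C5. What stands next to it? C3 bears a methyl group and is double-bonded to C1, a methylene end with two hydrogens. Along the diazo group, N8 carries the formal plus charge and N4, the terminal nitrogen, carries the formal minus charge. The five atoms C1, C3, C5, N8 and N4 make up an open chain, with C1 and N4 at its two ends.

The step drawn here, read from left to right, is a 1,5-electrocyclisation of a vinyldiazo compound to a 3H-pyrazole.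

Which bond is new? C1-N4 forms and joins the two ends of the chain, and you now have a five-membered ring of C5, C3, C1, N4 and N8, with both formal charges gone. What becomes of the carbon-carbon double bond of the reactant? C1-C3 drops to a single bond, and C3-C5 rises to a double bond, while C5-N8 drops to a single bond. C1 now bears N4 alongside its two hydrogens, and N4 is a ring nitrogen between C1 and N8.

Both barriers are electronic energies in the gas phase, counted from the reactant at its lowest located minimum, on geometries from B3LYP-D3(BJ)/def2-SVP. Between B3LYP-D3(BJ)/def2-SVP and ωB97M-V/def2-TZVP this step's barrier moves by +1.2 kcal/mol: from 23.8 kcal/mol to 25.0 kcal/mol. Of its class 65 steps are computed alike: for them that move has a median of +0.7 kcal/mol, and eight of ten lie between -0.4 kcal/mol and +1.1 kcal/mol: this step lies over the upper end of that span. A median move of +0.7 kcal/mol is less than the scatter around it: the allowance counts for more than the median; for a next step of this class computed alike, add the class's median to its barrier at B3LYP-D3(BJ)/def2-SVP and allow 1.1 kcal/mol either way for the barrier at ωB97M-V/def2-TZVP: in the class itself that held for eight of ten or more of the steps. On this step itself the barrier at B3LYP-D3(BJ)/def2-SVP lies 1.2 kcal/mol from the one at ωB97M-V/def2-TZVP; the median added brings it to 24.5 kcal/mol, 0.5 kcal/mol away: within the allowance; the allowance is the greater distance from the median to an end of the span, so a step past the end nearer the median may still lie within it. This step is not among the 65 steps counted.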